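Start with the two molecules as drawn. In `N[CH:9]=[O:4]` the carbon C9 carries an amino group and one hydrogen and is double-bonded to O4. In `C=[CH:7][NH:8]N` the nitrogen N8 sits between the vinyl carbon C7 and a terminal amino group, and C7 is one end of a carbon-carbon double bond.

What has to change to reach `C=[CH:7][O:4][C@H:9](N)[NH:8]N`? N8-C9 forms and C7-O4 forms, while N8-C7 breaks. C9-O4 drops to a single bond. The vinyl group leaves nitrogen and ends up on oxygen, and C9 becomes a carbon with four different neighbours: O4, N8, the amino nitrogen and a hydrogen.

Which atoms take part at the saddle point? They are C9, O4, C7 and N8, and in the transition state they close a ring of four atoms.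

At which level were the structures found, and from where is the barrier counted? For the convention, what follows is electronic energy at B3LYP-D3(BJ)/def2-SVP in the gas phase wherever nothing else is named, with each barrier counted from the separated molecules.

How does the barrier of this step answer when the energy is taken at another level on those structures? The same hybrid without its correction term comes next in name: in electronic energy in the gas phase, the change from B3LYP-D3(BJ)/def2-SVP to B3LYP/def2-SVP//B3LYP-D3(BJ)/def2-SVP raises the barrier, counted from the separated molecules, by 5.2 kcal/mol.

What of the next level, with its own basis set? The single points find that in electronic energy in the gas phase, the change from B3LYP-D3(BJ)/def2-SVP to M06-2X/def2-TZVP//B3LYP-D3(BJ)/def2-SVP moves the barrier, counted from the separated molecules, by 0.2 kcal/mol, which counts as about the same.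

And the remaining one? Here in electronic energy in the gas phase, the change from B3LYP-D3(BJ)/def2-SVP to ωB97M-V/def2-TZVP//B3LYP-D3(BJ)/def2-SVP lowers the barrier, counted from the separated molecules, by 1.4 kcal/mol.

How high, then, does the four-membered saddle point stand above the separated molecules in each case? Computed values are these: on the geometries optimised at B3LYP-D3(BJ)/def2-SVP, the saddle point's and those of the minima on both sides, the barrier in electronic energy above the separated molecules in the gas phase comes to 57.1 kcal/mol at B3LYP-D3(BJ)/def2-SVP, 62.3 kcal/mol at B3LYP/def2-SVP, 56.9 kcal/mol at M06-2X/def2-TZVP and 55.7 kcal/mol at ωB97M-V/def2-TZVP.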